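`O=c1o[cH:4][cH:9][cH:8][c:3]1C(F)(F)F.[CH:6]#[CH:2]>>O=C1O[C@H:4]2[CH:9]=[CH:8][C@:3]1(C(F)(F)F)[CH:6]=[CH:2]2`

`O=c1o[cH:4][cH:9][cH:8][c:3]1C(F)(F)F.c1ccc([C:6]#[CH:2])nc1>>O=C1O[C@@H:4]2[CH:9]=[CH:8][C@@:3]1(C(F)(F)F)[C:6](c1ccccn1)=[CH:2]2`

Read from left to right, both reactions drawn here are of one class: each is a Diels-Alder reaction of a 2-pyrone with an alkyne.

What stays the same in both reactions is the pyrone, `O=c1o[cH:4][cH:9][cH:8][c:3]1C(F)(F)F`, a six-membered lactone ring of five carbons and one oxygen. Its carbonyl carbon is bonded to the ring oxygen on one side and to C3 on the other. C3 carries a trifluoromethyl group and is bonded to C8; C8 is bonded to C9, C9 to C4, and C4, which bears a hydrogen, is bonded to the ring oxygen. In the hydrogen member and the 2-pyridyl member alike, the partner is an alkyne with the triple bond C6-C2. Two bonds form, C3-C6 and C4-C2, and none breaks as drawn. Within the pyrone, C3-C8 and C9-C4 each drop to a single bond and C8-C9 rises to a double bond, while C6-C2 drops from a triple to a double bond.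

The one group that is changed stands on C6. In the hydrogen member, the alkyne is ethyne, and C6 and C2 each bear a hydrogen. In the 2-pyridyl member, C6 bears a 2-pyridyl group, joined through the ring carbon next to the pyridine nitrogen, and C2 bears a hydrogen. The changed group therefore sits directly on an atom that gains a bond. Each product is a bridged bicyclic lactone with C3 and C4 as bridgeheads, linked by three bridges of two atoms each: the lactone carbonyl carbon and oxygen, C8-C9, and C6-C2. In the 2-pyridyl member's product, the 2-pyridyl group on C6 and the trifluoromethyl group on C3 stand on neighbouring atoms.

Either member's barrier starts from the separated molecules; gaps of 1.0 kcal/mol or less are left uncalled; both media use one set of geometries, optimised in the gas phase; the numbers compared are electronic energies at B3LYP-D3(BJ)/def2-SVP.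

In the gas phase, the hydrogen member has a barrier of 17.9 kcal/mol and the 2-pyridyl member one of 14.2 kcal/mol; the 2-pyridyl member's is the lower by 3.7 kcal/mol.

For the hydrogen member the barrier in a conductor-like polarizable continuum model of acetonitrile is 19.5 kcal/mol, for the 2-pyridyl member it is 15.9 kcal/mol; the gap is 3.6 kcal/mol, and the lower barrier is the 2-pyridyl member's.

Set against the gas phase, the conductor-like model of acetonitrile moves the hydrogen member's barrier by +1.6 kcal/mol and the 2-pyridyl member's by +1.7 kcal/mol: the gap (the 2-pyridyl member's barrier less the hydrogen member's) goes from -3.7 kcal/mol to -3.6 kcal/mol and so moves by 0.1 kcal/mol.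

Across 533 counted pairs of 315 reactions in this class, the same change of medium moves a barrier by 1.2 kcal/mol in the median and a pair's gap by 0.5 kcal/mol, sizes without sign; eight of ten gaps move by 0.9 kcal/mol or less; 344 of the pairs have a gap that is called in the gas phase: in the conductor-like model of acetonitrile the order is kept in 308 of these, turned round in none and too close to call in 36; this pair is one of those counted.

If a further pair of this class is in question, the estimate of the gap in the conductor-like model of acetonitrile is the gap in the gas phase, to within 0.9 kcal/mol in eight cases of ten; a single barrier is another matter: its median move, 1.2 kcal/mol, is at least twice the gap's, 0.5 kcal/mol; these numbers are on the change of medium alone, not on how true the continuum model is.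

Worked on this pair: a move of 0.1 kcal/mol, within the allowance of 0.9 kcal/mol; the 2-pyridyl member has the lower barrier in the gas phase and in the conductor-like model of acetonitrile alike: the order holds.

How often such an estimate holds was counted on some computed cases of the class; for further cases it may hold less often.

With the geometries unchanged, a better level, ωB97M-V/def2-TZVP, gives gas-phase barriers of 22.2 kcal/mol for the hydrogen member and 22.7 kcal/mol for the 2-pyridyl member. By those values the two barriers are too close to rank. In acetonitrile, by the same solvent shifts as above, they become 23.8 kcal/mol for the hydrogen member and 24.4 kcal/mol for the 2-pyridyl member, so there the two barriers are too close to rank.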